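`C/[CH:8]=[C:3](/C)N.[H]/N=[CH:5]/[NH:1]C`

Today we start from three bonds, C5-C8, N1-C3 and N1-C5: which of them have to be made, and which broken? Here is the reaction as drawn: `C/[CH:8]=[C:3](/C)N.[H]/N=[CH:5]/[NH:1]C>>[H]/N=[CH:5]/[CH:8](C)[C:3](C)(N)[NH:1]C`. The steps of one class all share one pattern of changing bonds between the same elements; in this step a carbon-carbon bond forms, a carbon-nitrogen bond forms, a carbon-nitrogen bond breaks and a carbon-carbon double bond becomes a single bond; the members are steps that start from two molecules, taken from a public data set and computed anew. For the class it counts which bonds change and which of them share an atom, nothing else in the molecules; no member has more than 10 non-hydrogen atoms.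

What are the two molecules? One is an enamine: C3 carries a methyl group and an amino group and is double-bonded to C8, which carries a methyl group and one hydrogen. The other is a formamidine: C5 carries one hydrogen, a double bond to an unlabelled nitrogen with a hydrogen of its own, and a single bond to N1, and N1 carries a methyl group and one hydrogen. Now look at the bonds. You have to make C5-C8 and N1-C3, and you have to break N1-C5, while C3-C8 drops to a single bond. Where do the reacting atoms meet? At the saddle point, C5, C8, C3 and N1 form a ring of four atoms. And what is new in the product? C3 now bears N1 and C8 beside its methyl and amino groups, and C8 bears C5 beside C3, its methyl group and its hydrogen.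

The geometries come from B3LYP-D3(BJ)/def2-SVP; the barriers, electronic energies in the gas phase, count from the separated molecules. At B3LYP/def2-SVP this step's barrier is 55.9 kcal/mol, at B3LYP-D3(BJ)/def2-SVP 47.2 kcal/mol: a move by -8.7 kcal/mol. The class's own record, 217 steps computed alike: a median move of -7.1 kcal/mol, eight of ten from -9.3 kcal/mol to -5.9 kcal/mol: this step lies inside that span. For a next step computed alike expect the barrier at B3LYP-D3(BJ)/def2-SVP within 2.2 kcal/mol of its barrier at B3LYP/def2-SVP plus the class's median: it held in eight of ten or more of these steps. This step itself: 55.9 kcal/mol at B3LYP/def2-SVP against 47.2 kcal/mol at B3LYP-D3(BJ)/def2-SVP, 8.7 kcal/mol apart; with the median added 48.8 kcal/mol, 1.6 kcal/mol apart: within the allowance. This step is itself among the 217 steps counted.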